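Read the two reactions as drawn. The diene `C/[CH:4]=[CH:3]/[CH:5]=[CH:2]/Cl` is the same in both: a chlorine sits on C2 and a methyl group on C4, the two ends that take up new bonds. The partner is an aldehyde, `C[CH:9]=[O:8]` in the methyl member and `[O:8]=[CH:9]C(F)(F)F` in the trifluoromethyl member. The group that is changed stands on C9, the carbonyl carbon, an atom that itself takes part in the ring closure. C4-C9 forms and C2-O8 forms, C3-C5 rises to a double bond, C3-C4, C2-C5 and C9-O8 drop to single bonds, and the product is a ring of six atoms with one oxygen in it. The path studied is the exo one for both members.

The forecaster reasoned that the filled orbital of the diene would reach toward the empty orbital of the carbonyl group. It reasoned that the trifluoromethyl group would pull that empty orbital down and make C9 a stronger electrophile, while the methyl group should do the opposite. The forecaster expected the trifluoromethyl member to have the lower barrier, and the forecaster expected a wide gap between the two.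

A word on the energies: unless something else is named, an energy here is an electronic energy at ωB97M-V/def2-TZVP on geometries from B3LYP-D3(BJ)/def2-SVP in the gas phase, and a barrier is counted from the separated molecules. On which member it is, the blind forecast that the trifluoromethyl member would have the lower barrier holds: the barrier in electronic energy above the separated molecules at ωB97M-V/def2-TZVP//B3LYP-D3(BJ)/def2-SVP in the gas phase for the trifluoromethyl member, 19.6 kcal/mol, is lower than that for the methyl member, 28.5 kcal/mol. Between the two members, the barrier in electronic energy above the separated molecules at ωB97M-V/def2-TZVP//B3LYP-D3(BJ)/def2-SVP in the gas phase of the trifluoromethyl member lies 8.9 kcal/mol below that of the methyl member. As for the size of that gap, the blind forecast of 7.0 kcal/mol for the gap by which the trifluoromethyl member would lie below the other, both barriers taken in electronic energy above the separated molecules at ωB97M-V/def2-TZVP//B3LYP-D3(BJ)/def2-SVP in the gas phase, came out 1.9 kcal/mol too small, which counts as a hit.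

Now the two transition states, each a ring of six reacting atoms. The changed group stands on C9, and the bond to ask about at that atom is C4-C9. For anything said on how far bonds have come, bond orders are Wiberg bond orders in the IAO basis, at B3LYP-D3(BJ)/def2-SVP. The optimised structures tell that the two members are about the same in the C4-C9 distance, the mean share of their change in bond order that the two forming bonds have made and the synchronicity, all at the transition state. The other new bond starts at O8, the neighbour of C9. For this bond the calculation finds that C2-O8 at the transition state of the methyl member, 1.98 Å, is shorter than that bond at the transition state of the trifluoromethyl member, 2.06 Å. At the end of the step, the reaction energy in electronic energy between the separate, relaxed molecules of the two sides at ωB97M-V/def2-TZVP//B3LYP-D3(BJ)/def2-SVP in the gas phase for the trifluoromethyl member, -37.5 kcal/mol, is lower than that for the methyl member, -30.4 kcal/mol. With the energies of the geometry's own level, the barrier in electronic energy above the separated molecules at B3LYP-D3(BJ)/def2-SVP in the gas phase for the trifluoromethyl member, 12.8 kcal/mol, is lower than that for the methyl member, 23.6 kcal/mol.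

How does the C2-O8 distance at the transition state go with the barrier in this pair? In this pair the lower barrier in electronic energy above the separated molecules at ωB97M-V/def2-TZVP//B3LYP-D3(BJ)/def2-SVP in the gas phase goes with the longer C2-O8 distance at the transition state.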